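`COc1ccccc1[N+:8](=[CH2:7])[C-:3](C#N)[C:9](C)=[O:4]`

C7-O4 is the one new bond to make in `COc1ccccc1[N+:8](=[CH2:7])[C-:3](C#N)[C:9](C)=[O:4]>>COc1ccccc1[N:8]1[CH2:7][O:4][C:9](C)=[C:3]1C#N`, and nothing is drawn as breaking outright. Other bonds change their drawn order. C3-C9 rises to a double bond. N8-C7 drops to a single bond, and C9-O4 drops to a single bond too.

Reading the left side: N8 carries the aryl ring with its methoxy group, plus the formal positive charge. C7 is the methylene end on N8. C3 carries the formal negative charge, the cyano group and the acetyl group, whose oxygen is O4. On the right both formal charges are gone. The product has a five-membered ring.

The step drawn here, read from left to right, is a ring closure of an acyl azomethine ylide to a 4-oxazoline.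

Questions for later me: how high is the barrier, and which number for this one saddle point do I mean when I write "the barrier"? What does each kind of energy do to it? From where is it counted?

Ground rule for everything below: unless the sentence names something else, read every energy as electronic energy at ωB97M-V/def2-TZVP on geometries from B3LYP-D3(BJ)/def2-SVP in the gas phase and every barrier as measured from the reactant at its lowest located minimum.

Bare number first: this ring closure has a barrier that comes to 6.6 kcal/mol in electronic energy above the reactant at its lowest located minimum at ωB97M-V/def2-TZVP//B3LYP-D3(BJ)/def2-SVP in the gas phase. Next rung: the same saddle point carries a barrier that comes to 6.9 kcal/mol in electronic energy with zero-point energy above the reactant at its lowest located minimum at ωB97M-V/def2-TZVP//B3LYP-D3(BJ)/def2-SVP in the gas phase. Seen as a shift, going from electronic energy to electronic energy with zero-point energy at B3LYP-D3(BJ)/def2-SVP in the gas phase moves the barrier, counted from the reactant at its lowest located minimum, by 0.3 kcal/mol: the two values count as about the same. Then the thermal correction: the next rung is a barrier that comes to 6.3 kcal/mol in enthalpy above the reactant at its lowest located minimum at ωB97M-V/def2-TZVP//B3LYP-D3(BJ)/def2-SVP in the gas phase. In shift form, going from electronic energy to enthalpy at B3LYP-D3(BJ)/def2-SVP in the gas phase moves the barrier, counted from the reactant at its lowest located minimum, by 0.3 kcal/mol: the two values count as about the same.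

Now free energy, with the low modes treated in two ways. The first treatment gives a barrier that comes to 8.2 kcal/mol in free energy (harmonic, 1 atm) above the reactant at its lowest located minimum at ωB97M-V/def2-TZVP//B3LYP-D3(BJ)/def2-SVP in the gas phase. As a shift, going from electronic energy to free energy (harmonic, 1 atm) at B3LYP-D3(BJ)/def2-SVP in the gas phase raises the barrier, counted from the reactant at its lowest located minimum, by 1.6 kcal/mol. The second treatment gives a barrier that comes to 7.6 kcal/mol in free energy (low modes after Grimme, 1 atm) above the reactant at its lowest located minimum at ωB97M-V/def2-TZVP//B3LYP-D3(BJ)/def2-SVP in the gas phase. Again as a shift, going from electronic energy to free energy (low modes after Grimme, 1 atm) at B3LYP-D3(BJ)/def2-SVP in the gas phase moves the barrier, counted from the reactant at its lowest located minimum, by 1.0 kcal/mol: the two values count as about the same.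

A standard state fixes the concentration of each species that a free energy refers to. So, both treatments once more at the other standard state. The first now gives a barrier that comes to 8.2 kcal/mol in free energy (harmonic, 1 M) above the reactant at its lowest located minimum at ωB97M-V/def2-TZVP//B3LYP-D3(BJ)/def2-SVP in the gas phase. The second now gives a barrier that comes to 7.6 kcal/mol in free energy (low modes after Grimme, 1 M) above the reactant at its lowest located minimum at ωB97M-V/def2-TZVP//B3LYP-D3(BJ)/def2-SVP in the gas phase.

Remaining question on the barrier: where does the count start? One molecule goes in, so there are no two partners to separate. The minimum at the reactant end of the path is a starting point of its own. Counted from there, the saddle point stands at a barrier that comes to 6.6 kcal/mol in electronic energy above the minimum at the reactant end of the path at ωB97M-V/def2-TZVP//B3LYP-D3(BJ)/def2-SVP in the gas phase.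

Where does the step lead?

The step has a reaction energy that comes to -7.1 kcal/mol in electronic energy between the minima at the two ends of the path at B3LYP-D3(BJ)/def2-SVP in the gas phase.

The step has a reaction energy that comes to -12.0 kcal/mol in electronic energy between the minima at the two ends of the path at ωB97M-V/def2-TZVP//B3LYP-D3(BJ)/def2-SVP in the gas phase.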